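What happens in `N/[CH:4]=[C:6](/N)[CH2:8]N.[NH:1]=[CH2:2]>>N[CH:4]([CH2:2][NH2:1])/[C:6](N)=[CH:8]\N`, and how far does its barrier depend on the kind of calculation?

Start with the bonds to be made and broken: C2-C4 and N1-H8 have to form, and C8-H8 has to break. The steps of its class are taken from two public data sets and computed anew: those in which the same pattern of bonds between the same elements forms, breaks and changes in order.

Now the two molecules. The first reactant, `N/[CH:4]=[C:6](/N)[CH2:8]N`, is a chain of three carbons with an amino group on each carbon. A double bond joins C4 and C6. C4 carries one hydrogen beside its amino group. C6 carries its amino group and the link to C8, and it has no hydrogen. C8 is a saturated carbon with an amino group and two hydrogens, and H8 is one of those two. The second reactant, `[CH2:2]=[NH:1]`, is methanimine: C2 carries two hydrogens, N1 carries one, and a double bond joins them.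

The new bond C2-C4 links the carbon of the imine to the hydrogen-bearing end of the double bond in the chain. H8 leaves C8 and ends on N1, so C8-H8 is lost and N1-H8 is a new bond. Three other bonds change in the same step: C6-C4 drops to a single bond, C8-C6 rises to a double bond, and C2-N1 drops to a single bond. The three amino groups of the chain stay on the carbons that carry them. At the saddle point the reacting atoms form a ring of six atoms, running H8, N1, C2, C4, C6, C8 and back to H8.

The product, `N/[CH:8]=[C:6](/N)[CH:4](N)[CH2:2][NH2:1]`, is a chain of four carbons with an amino group on each. C4 is now a saturated carbon bonded to C2, and N1 is an amino group on C2, with H8 as one of its two hydrogens.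

Counted from the separated molecules: electronic energies, gas phase, geometries from B3LYP-D3(BJ)/def2-SVP throughout. The barrier of this step: 26.7 kcal/mol at B3LYP/def2-SVP; 20.1 kcal/mol at B3LYP-D3(BJ)/def2-SVP; the move, -6.6 kcal/mol. Among the 52 steps of its class computed alike the median move is -6.9 kcal/mol; between -8.7 kcal/mol and -5.7 kcal/mol lie eight of ten: this step lies inside that span. Add the class's median to a barrier at B3LYP/def2-SVP: in eight of ten or more of these steps the sum lay within 1.8 kcal/mol of the barrier at B3LYP-D3(BJ)/def2-SVP; on a next step of the class allow for as much. For this step the sum is 19.8 kcal/mol and the barrier at B3LYP-D3(BJ)/def2-SVP 20.1 kcal/mol: 0.3 kcal/mol apart, within the allowance; without the median added the miss is 6.6 kcal/mol; this step is one of the 52 steps counted.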